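Fluorine atoms, ring nitrogens, an acyl carbon and a hydroxy group sit beside the turning bond in this set of compounds, and those neighbours are what I want you to look at first. Each shows a rotation around the bond between two aromatic rings, by way of the flat form. All the figures in this note come from the same calculation. Geometries and energies rest on a neural network potential, OrbMol v2. Here are the structures, each with its turning bond named.

The first is compound P, `c1nc2c(nc1)n[c:4]([c:8]([c:6]2N[C@H:7](C)C(C)C)-[c:2]1[c:3]([F:1])cc(F)c[c:5]1F)F`. Its bond C8-C2 joins a pyridine ring fused to a pyrazine with a phenyl ring carrying fluorines, and the amine on the pyridine ring leads out to a branched alkyl chain with a stereocentre. Of the four atoms beside the axis of compound P, C4 bears a fluorine, C6 bears a nitrogen substituent, C3 bears a fluorine and C5 bears a fluorine. Going through the plane brings C6 of compound P past C3 and C4 past C5. The twist of one ring against the other of compound P reads 5° at the saddle point, against about 65° in the form it leaves and about 65° in the form it reaches. On the edge where C6 of compound P faces C3, the closest contact at the transition state is H7···F1 at 2.35 Å.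

The second is compound Q, `F[c:12]1[c:15](-[c:14]2[n:16]nc3[n:11]2[n:9]c(OCc2n(ncn2)C)c(c3)C2CCC2)[c:10](ccc1)[F:13]`. Here C14-C15 links a fluorinated phenyl ring to the triazole half of a fused triazole and pyridazine, while the pyridazine half holds a cyclobutyl group and an ether arm ending in a methylated triazole. Next to the axis of compound Q, N11 belongs to a fused ring, N16 is bare, C12 bears a fluorine and C10 bears a fluorine. Going through the plane brings N11 of compound Q past C10 and N16 past C12. The twist of one ring against the other of compound Q goes from about 55° in the form it leaves to 0° at the transition state and to about 60° in the form it reaches. On the edge where N11 of compound Q faces C10, the closest contact at the transition state is N9···F13 at 2.54 Å.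

The third is compound R, `c1cc(OC)c(cc1)-n1c[c:20]([c:24]([n:19]1)-[c:18]1[c:23]2[o:21]c(=O)cc(c2cc[c:22]1O)C)[CH:17]=O`. Its bond C24-C18 ties a pyrazole, which has a methoxyphenyl ring on nitrogen, to the benzene half of a methylated coumarin. Around C24-C18 of compound R, N19 is bare, C20 bears an acyl carbon, C23 belongs to a fused ring and C22 bears a hydroxy group. At the transition state C20 of compound R faces C23 and N19 faces C22. The angle between the two ring planes of compound R is about 40° in the form it leaves, 3° at the transition state and about 40° in the form it reaches. At the saddle point, where C20 of compound R meets C23, H17···O21 is down to 2.15 Å.

How do the barriers rank? Values are gas-phase electronic energy, measured from the first minimum. The computation finds a barrier of 27.9 kcal/mol for compound P. Alongside it stand a climb of 9.4 kcal/mol to the saddle point for compound Q and a climb of 3.9 kcal/mol to the saddle point for compound R. One starting conformer of each molecule was followed. End minus start of compound P comes to 0.0 kcal/mol, and the two count as level. A single saddle point was located in each molecule, and more may exist. The end minus the start of compound Q comes to 0.1 kcal/mol, and the two count as level, and end minus start of compound R comes to 0.5 kcal/mol, and the two count as level. The potential imitates ωB97M-V in def2-TZVPD. Now for the order itself. Ranked by rising barrier: compound R, compound Q, compound P. Keep the outer parts of each drawing in view when you read that order, from the alkyl chain on compound P to the ether arm on compound Q and the methoxyphenyl ring on compound R. These molecules differ in more than the groups next to the axis.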